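`Cl[C:5]([CH:3]=[CH2:7])=[CH2:6].CC/[CH:9]=[CH:8]/C=O>>CC[C@@H:9]1[CH2:7][CH:3]=[C:5](Cl)[CH2:6][C@H:8]1C=O`

`Cl[C:5]([CH:3]=[CH2:7])=[CH2:6].O=C/[CH:8]=[CH:9]/C(F)(F)F>>O=C[C@@H:8]1[CH2:6][C:5](Cl)=[CH:3][CH2:7][C@H:9]1C(F)(F)F`

The two reactions drawn here belong to one class: read from left to right, each is a Diels-Alder reaction.

Same in both reactions: the diene. It is a four-carbon chain running C6, C5, C3, C7, with double bonds C5-C6 and C7-C3 joined through C3-C5, and a chlorine on C5. Its partner in each case is an unsaturated aldehyde with the double bond C9-C8 and the formyl group on C8. In the ethyl member, C9 carries an ethyl group; in the trifluoromethyl member, C9 carries a trifluoromethyl group. That is the one change. The changed group sits directly on a reacting atom: C9 is one end of a new bond, and its neighbour C8 bears the formyl group. Bond changes, the same for both members: C7-C9 forms and C6-C8 forms. No bond breaks outright. C7-C3 drops to a single bond, C5-C6 drops to a single bond, C9-C8 drops to a single bond, and C3-C5 rises to a double bond. Each product is a six-membered carbon ring, running C9, C7, C3, C5, C6, C8: a cyclohexene that keeps the chlorine on C5, the formyl group on C8 and the member's own group on C9.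

The numbers compared are electronic energies in the gas phase; no lower barrier is named where the two lie within 1.0 kcal/mol; for either member a barrier is the height above the separated molecules; the geometries come from B3LYP-D3(BJ)/def2-SVP for both levels.

At B3LYP-D3(BJ)/def2-SVP the barrier is 12.7 kcal/mol for the ethyl member and 7.3 kcal/mol for the trifluoromethyl member; between the two lies a gap of 5.4 kcal/mol, the trifluoromethyl member being the lower.

The ethyl member comes to a barrier of 19.4 kcal/mol at ωB97M-V/def2-TZVP, the trifluoromethyl member to one of 14.7 kcal/mol, a gap of 4.7 kcal/mol with the trifluoromethyl member as the lower.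

Set against B3LYP-D3(BJ)/def2-SVP, ωB97M-V/def2-TZVP moves the ethyl member's barrier by +6.7 kcal/mol and the trifluoromethyl member's by +7.4 kcal/mol; the gap, the trifluoromethyl member's barrier less the ethyl member's, goes from -5.4 kcal/mol to -4.7 kcal/mol: a move of 0.7 kcal/mol.

With 3,504 pairs of 3,747 reactions of this class counted, a single barrier moves by a median of 6.8 kcal/mol, the gap of a pair by a median of 0.4 kcal/mol, signs left aside; eight of ten gaps keep within 0.8 kcal/mol; where the gap is called at B3LYP-D3(BJ)/def2-SVP, in 2,050 pairs, the order holds at ωB97M-V/def2-TZVP in 1,708, turns in 3 and is too close to call in 339; the count holds this pair too.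

If a further pair of this class is in question, the gap at ωB97M-V/def2-TZVP is usually found within 0.8 kcal/mol of the gap at B3LYP-D3(BJ)/def2-SVP; against a gap's 0.4 kcal/mol, a barrier's own median move is 6.8 kcal/mol: twice as much or more; what is counted is how the change of level carries through a pair, not the error of either level.

The gap of this pair moves by 0.7 kcal/mol, which lies within the 0.8 kcal/mol of eight in ten; the order of the two holds, with the trifluoromethyl member the lower at B3LYP-D3(BJ)/def2-SVP as at ωB97M-V/def2-TZVP.

How often such an estimate holds was counted on some computed cases of the class; for further cases it may hold less often.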